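`O=[N+]([O-])[C:9]#[C:6][CH2:2][O:7][CH:4]=[CH2:1]`

One bond has to be made, C1-C9, and one has to be broken, O7-C2. The starting molecule `O=[N+]([O-])[C:9]#[C:6][CH2:2][O:7][CH:4]=[CH2:1]` is a vinyl ether whose oxygen O7 carries the methylene carbon C2, and C2 is attached to the alkyne carbon C6. The other alkyne carbon, C9, bears the nitro group. Counting along the chain gives C1, C4, O7, C2, C6 and C9, so the two ends that must join are the terminal vinyl carbon and the nitro-bearing alkyne carbon. When C1-C9 forms and O7-C2 breaks, the remaining bonds of the chain shift as well. C4-O7 rises to a double bond and C1-C4 drops to a single bond, which leaves an aldehyde. C2-C6 rises to a double bond while C6-C9 drops to a double bond, which leaves an allene. The product is `O=[N+]([O-])[C:9]([CH2:1][CH:4]=[O:7])=[C:6]=[CH2:2]`. At the saddle point the reacting atoms form a ring of six atoms.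

The saddle point and the minima on both sides were optimised at B3LYP-D3(BJ)/def2-SVP in the gas phase, and each further level is a single point on those structures. As a convention for the energies, barriers are counted from the reactant at its lowest located minimum; unless something else is named they are given in electronic energy, in the gas phase, at B3LYP-D3(BJ)/def2-SVP. How high is the barrier of this rearrangement, and how does the number differ when another level is applied?

The shifts come before the barriers, starting with a change of basis set alone. For this saddle point, going from B3LYP-D3(BJ)/def2-SVP to B3LYP-D3(BJ)/def2-TZVP//B3LYP-D3(BJ)/def2-SVP, in electronic energy in the gas phase, moves the barrier, counted from the reactant at its lowest located minimum, by 1.0 kcal/mol, which counts as about the same. The next level to consider changes both the density functional and the basis set. Here going from B3LYP-D3(BJ)/def2-SVP to M06-2X/6-31G(d)//B3LYP-D3(BJ)/def2-SVP, in electronic energy in the gas phase, raises the barrier, counted from the reactant at its lowest located minimum, by 2.9 kcal/mol. For the remaining level, going from B3LYP-D3(BJ)/def2-SVP to ωB97X-D/6-311+G(d,p)//B3LYP-D3(BJ)/def2-SVP, in electronic energy in the gas phase, raises the barrier, counted from the reactant at its lowest located minimum, by 3.9 kcal/mol.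

The barriers themselves are taken in the same order of levels: keeping the structures of the saddle point and of the minima on both sides as B3LYP-D3(BJ)/def2-SVP gave them, the barrier in electronic energy above the reactant at its lowest located minimum in the gas phase is 20.7 kcal/mol at B3LYP-D3(BJ)/def2-SVP, 21.6 kcal/mol at B3LYP-D3(BJ)/def2-TZVP, 23.5 kcal/mol at M06-2X/6-31G(d) and 24.6 kcal/mol at ωB97X-D/6-311+G(d,p).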